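`CC(=O)N(C)[C@H:4](C)[CH2:3][O:9][C:2](C)=[O:8]>>C[C:2]([OH:8])=[O:9].CC(=O)N(C)[C:4](C)=[CH2:3]`

`CN(C)C(=O)[C@@H:4](C)[CH2:3][O:9][C:2](C)=[O:8]>>C[C:2]([OH:8])=[O:9].CN(C)C(=O)[C:4](C)=[CH2:3]`

The two reactions shown share their class: either one, taken from left to right as drawn, is an ester pyrolysis (syn elimination of an acid from a carboxylic or carbonic ester).

In each reaction the left-hand side is one molecule, an acetate ester: C2 carries the carbonyl oxygen O8 and the ester oxygen O9, O9 is bonded to the methylene carbon C3, and C3 is bonded to C4, which carries H4 and a methyl group. The right-hand side of each holds two molecules, acetic acid and an alkene with its double bond between C4 and C3; the acid is the same molecule in both. On going from the left-hand side to the right-hand side, H4-O8 forms as a new bond. H4-C4 breaks, and C3-O9 breaks. C4-C3 rises to a double bond, O9-C2 rises to a double bond, and C2-O8 drops to a single bond.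

The one group that is changed is the substituent on C4. The acetyl(methyl)amino member has an acetyl(methyl)amino group there, bonded to C4 through its nitrogen; the dimethylcarbamoyl member has a dimethylcarbamoyl group, bonded to C4 through its carbonyl carbon. On the left-hand side the group sits directly on C4, an atom whose bonds change, and next to C3. On the right-hand side it sits on C4 again, now a carbon of the alkene double bond.

Right-hand side less left-hand side, taken between the separate, relaxed molecules of the two sides: that is either member's reaction energy; the four numbers rest on the structures optimised at B3LYP-D3(BJ)/def2-SVP; lower means more negative or less positive, and a lower member is named only where the two differ by more than 1.0 kcal/mol; what is compared throughout is the electronic reaction energy in the gas phase. For the reaction energy at M06-2X/def2-TZVP the calculation returns 17.7 kcal/mol for the acetyl(methyl)amino member and 19.1 kcal/mol for the dimethylcarbamoyl member: a difference of 1.4 kcal/mol, and the acetyl(methyl)amino member lies lower. At ωB97M-V/def2-TZVP, 17.4 kcal/mol is computed as the reaction energy of the acetyl(methyl)amino member, 18.5 kcal/mol as that of the dimethylcarbamoyl member: the acetyl(methyl)amino member is lower in reaction energy by 1.1 kcal/mol. The difference, the dimethylcarbamoyl member's reaction energy less the acetyl(methyl)amino member's, is itself a reaction energy: that of a formal exchange, the dimethylcarbamoyl member's reaction run forwards and the acetyl(methyl)amino member's run backwards. From M06-2X/def2-TZVP to ωB97M-V/def2-TZVP, -0.3 kcal/mol is the shift of the acetyl(methyl)amino member's reaction energy and -0.6 kcal/mol that of the dimethylcarbamoyl member's: the difference goes from +1.4 kcal/mol to +1.1 kcal/mol, a change of 0.3 kcal/mol. In this class, where 153 pairs of 163 reactions are counted, a pair's difference changes by a median of 0.2 kcal/mol, against 0.3 kcal/mol for a reaction energy alone, both as sizes; in eight pairs out of ten the change is 0.6 kcal/mol or less; a lower member can be named at M06-2X/def2-TZVP in 79 pairs: at ωB97M-V/def2-TZVP the same member is lower in 71, the other in none, and the call is too close in 8; this pair is part of that count. If a further pair from the class is to be judged, take the difference as it stands at M06-2X/def2-TZVP and use that value at ωB97M-V/def2-TZVP: eight pairs out of ten stay within 0.6 kcal/mol; the lower member stays the lower in 71 of 79 pairs that can be ranked; for a single reaction energy the median shift is 0.3 kcal/mol, above the difference's 0.2 kcal/mol yet under two times that; agreement between the two settings is counted; the accuracy of either level is a separate matter. Carried over unchanged, this pair's difference would be off by 0.3 kcal/mol, within the 0.6 kcal/mol allowed; and the acetyl(methyl)amino member keeps the lower reaction energy from M06-2X/def2-TZVP to ωB97M-V/def2-TZVP.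

How often such an estimate holds was counted on some computed cases of the class; for further cases it may hold less often.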